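Question: in the step `FC(F)(F)[C:7]([CH:3]=[C:5]=[O:4])=[O:1].FC(F)(F)[C:8](C(F)(F)F)=[O:2]>>FC(F)(F)[C:7]1=[CH:3][C:5](=[O:4])[O:2][C:8](C(F)(F)F)(C(F)(F)F)[O:1]1`, which bonds change between which atoms, and how high is the barrier in two kinds of calculation, for this step and for a next one of its class?

As drawn, a trifluoromethyl group sits on C7 of `[O:4]=[C:5]=[CH:3][C:7](=[O:1])C(F)(F)F`, and C7 also carries the carbonyl oxygen O1 through a double bond. Next to C7 stands C3, which bears one hydrogen and is joined by a double bond to C5. C5 is the ketene carbon and carries O4 through a second double bond. The chain O1, C7, C3, C5 offers four atoms in a row, with an oxygen at one end and the ketene carbon at the other. In `[O:2]=[C:8](C(F)(F)F)C(F)(F)F`, C8 carries two trifluoromethyl groups and a double bond to O2, and this molecule offers two atoms, C8 and O2.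

The step drawn here, read from left to right, is a [4+2] cycloaddition of an alpha-oxoketene with a carbonyl compound to a 1,3-dioxin-4-one.

Two bonds form. O1-C8 is a new bond from the oxygen on C7 to the carbon that bears both trifluoromethyl groups, and C5-O2 is a new bond from the ketene carbon to the oxygen of that same carbonyl. O1-C7 drops to a single bond, C3-C5 drops to a single bond, and C8-O2 drops to a single bond. C7-C3 rises to a double bond. O4-C5 is drawn double on both sides of the arrow.

The product `[O:4]=[C:5]1[CH:3]=[C:7](C(F)(F)F)[O:1][C:8](C(F)(F)F)(C(F)(F)F)[O:2]1` holds a new six-membered ring of O1, C7, C3, C5, O2 and C8. In it C8 bears two ring oxygens beside its two trifluoromethyl groups, C5 is a ring carbonyl carbon bearing O4 and O2, and C7 keeps its trifluoromethyl group on the new double bond to C3.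

Geometries from B3LYP-D3(BJ)/def2-SVP; on them electronic energies in the gas phase, barriers from the complex of the two partners. The two molecules first bind to a complex that lies 4.2 kcal/mol below them at B3LYP/def2-SVP; from the separated molecules the saddle point stands at 1.0 kcal/mol: the barriers here count from the complex, where the climb starts. The depth of the complex is no sharp number here: in a double-zeta basis close partners borrow each other's basis functions, and that lowers both the complex and the transition state by a few kcal/mol against the separated molecules. Between B3LYP/def2-SVP and B3LYP-D3(BJ)/def2-SVP this step's barrier moves by -1.0 kcal/mol: from 5.2 kcal/mol to 4.2 kcal/mol. Of its class 248 steps are computed alike: for them that move has a median of -0.7 kcal/mol, and eight of ten lie between -1.7 kcal/mol and +1.4 kcal/mol: this step lies inside that span. What to allow for on a next step of this class computed alike: 2.1 kcal/mol around the barrier at B3LYP/def2-SVP with the class's median added, as in eight of ten or more of these steps. For this step the sum is 4.5 kcal/mol and the barrier at B3LYP-D3(BJ)/def2-SVP 4.2 kcal/mol: 0.3 kcal/mol apart, within the allowance; taken as it is, the barrier at B3LYP/def2-SVP misses that at B3LYP-D3(BJ)/def2-SVP by 1.0 kcal/mol; this step is itself among the 248 steps counted.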